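`Fc1c(F)c(F)c([C:6]#[N+:3][S-:8])c(F)c1F.C[C:4]#[C:9]Br>>C[c:4]1[c:6](-c2c(F)c(F)c(F)c(F)c2F)[n:3][s:8][c:9]1Br`

`Fc1ccccc1[C:6]#[N+:3][S-:8].C[C:4]#[C:9]Br>>C[c:4]1[c:6](-c2ccccc2F)[n:3][s:8][c:9]1Br`

The two reactions shown share their class: either one, taken from left to right as drawn, is a 1,3-dipolar cycloaddition of a nitrile sulfide to an alkyne.

One change separates the two drawings: the aryl group on C6 is pentafluorophenyl in the pentafluorophenyl member and 2-fluorophenyl in the 2-fluorophenyl member. The 2-fluorophenyl group has one fluorine, on a ring carbon next to the carbon bonded to C6, and four ring hydrogens; in the pentafluorophenyl group all five of those ring positions carry fluorine.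

Left-hand side, both members: two molecules. One is the nitrile sulfide, a chain of C6, N3 and S8 with the aryl group on C6, a formal plus charge on N3 and a formal minus charge on S8. The other is the alkyne, with a methyl group on C4 and bromine on C9. Right-hand side, both members: one neutral molecule built on a five-membered ring. Its atoms in order are C6, N3, S8, C9 and C4, with C4 closing onto C6.

The right-hand side has two bonds that the left-hand side lacks: C6-C4 forms and S8-C9 forms. C6-N3 and C4-C9 are drawn triple on the left-hand side and stand as ring bonds on the right-hand side. The formal charges are gone.

The changed group sits directly on C6 on both sides: on the carbon end of the nitrile sulfide at the left, on a ring carbon bonded to N3 and C4 at the right. C6 is an atom whose bonds change. The fluorines stand further off, on the aryl ring, whose atoms keep their bonds.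

Only the level changes; the reaction energies stay electronic and in the gas phase; right-hand side less left-hand side, taken between the separate, relaxed molecules of the two sides: that is either member's reaction energy; a difference of 1.0 kcal/mol or less is too close to call; above that, the lower reaction energy is the more negative or less positive one; reactants and products keep the structures optimised at B3LYP-D3(BJ)/def2-SVP, at whichever level their energy is computed.

The reaction energies at B3LYP-D3(BJ)/def2-SVP are -82.2 kcal/mol (the pentafluorophenyl member) and -80.7 kcal/mol (the 2-fluorophenyl member), so that the pentafluorophenyl member lies 1.5 kcal/mol lower.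

The pentafluorophenyl member has a reaction energy of -80.6 kcal/mol at B3LYP-D3(BJ)/def2-TZVP, the 2-fluorophenyl member one of -78.7 kcal/mol; the pentafluorophenyl member's reaction energy is the lower of the two, by 1.9 kcal/mol.

Run the 2-fluorophenyl member's reaction forwards and the pentafluorophenyl member's backwards, on paper: the energy of that exchange is the 2-fluorophenyl member's reaction energy less the pentafluorophenyl member's.

Between B3LYP-D3(BJ)/def2-SVP and B3LYP-D3(BJ)/def2-TZVP the shifts in reaction energy are +1.6 kcal/mol for the pentafluorophenyl member, +2.0 kcal/mol for the 2-fluorophenyl member: the difference goes from +1.5 kcal/mol to +1.9 kcal/mol, a change of 0.4 kcal/mol.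

The count for this class covers 363 pairs built from 281 reactions: signs aside, the median is 2.7 kcal/mol for a reaction energy's shift and 0.3 kcal/mol for a difference's change, and 0.7 kcal/mol bounds the change in eight pairs out of ten; 186 pairs can be ranked at B3LYP-D3(BJ)/def2-SVP, and at B3LYP-D3(BJ)/def2-TZVP the ranking is unchanged in 179, reversed in none and lost, as too close, in 7; this pair was itself counted.

On a further pair from this class, the difference at B3LYP-D3(BJ)/def2-TZVP can be put equal to the one at B3LYP-D3(BJ)/def2-SVP, a rule that is off by 0.7 kcal/mol or less eight times out of ten; the lower member stays the lower in 179 of 186 pairs that can be ranked; one reaction energy alone shifts by 2.7 kcal/mol in the median, at least double the 0.3 kcal/mol of a difference; what is measured is the change of level, not the error of either level.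

In this pair the difference changes by 0.4 kcal/mol, within the rule's 0.7 kcal/mol; at B3LYP-D3(BJ)/def2-SVP as at B3LYP-D3(BJ)/def2-TZVP, the lower reaction energy belongs to the pentafluorophenyl member.

How often such an estimate holds was counted on some computed cases of the class; for further cases it may hold less often.

B3LYP-D3(BJ)/def2-TZVP puts the reaction energies too high: on the same geometries ωB97M-V/def2-TZVP gives -91.5 kcal/mol for the pentafluorophenyl member and -88.7 kcal/mol for the 2-fluorophenyl member.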